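In the step `C[S@:3](=O)[O:5][CH2:9][C:1](Cl)=[CH2:2]>>C[S:3](=O)([CH2:2][C:1](Cl)=[CH2:9])=[O:5]`, S3 carries a methyl group and a doubly bonded oxygen besides O5, and C1, next to the methylene carbon C9, carries a chlorine atom. As drawn, from left to right, this step is a [2,3] rearrangement of an allyl sulfinate to an allyl sulfone. In the reactant, O5 links S3 to C9, and a double bond joins C1 to the terminal methylene carbon C2. The bond C9-O5 breaks and the new bond C2-S3 forms in the same step. C2-C1 drops to a single bond, C1-C9 rises to a double bond, and O5-S3 rises to a double bond. S3, O5, C9, C1 and C2 form a ring of five atoms at the saddle point. In the product `[CH2:9]=[C:1](Cl)[CH2:2][S:3](C)(=O)=[O:5]`, S3 now bears two doubly bonded oxygen atoms, the methyl group and C2, and C9 is the terminal methylene carbon. On geometries from B3LYP-D3(BJ)/def2-SVP throughout: electronic energies in the gas phase, with barriers from the reactant at its lowest located minimum. Between B3LYP-D3(BJ)/def2-SVP and B3LYP-D3(BJ)/def2-TZVP this step's barrier moves by -7.5 kcal/mol: from 37.6 kcal/mol to 30.1 kcal/mol. The median move among 98 steps of its class computed alike is -7.1 kcal/mol; between -7.8 kcal/mol and -6.1 kcal/mol fall eight of ten moves: this step lies inside that span. For a next step computed alike, put the B3LYP-D3(BJ)/def2-TZVP barrier at the B3LYP-D3(BJ)/def2-SVP barrier plus the class's median, allowance 1.0 kcal/mol: eight of ten or more of the counted steps lay inside. Before anything is added, this step's two barriers stand 7.5 kcal/mol apart; once the median is added the distance is 0.4 kcal/mol (the sum: 30.5 kcal/mol): within the allowance. This step is itself among the 98 steps counted.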